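Bonds to make and break, reading `CC(=O)OC[Si:9](C)(C)[N:8](C)[C:2](C)=[O:4]>>CC(=O)OC[Si:9](C)(C)[O:4]/[C:2](C)=[N:8]/C`: Si9-O4 forms and Si9-N8 breaks. As drawn, from left to right, this step is a 1,3-shift of a silyl group from nitrogen to oxygen.

The reactant is a silylated amide, neutral, with no formal charge on any atom. Si9 has four single bonds: to two methyl groups, to N8 and to a methylene carbon. That methylene carbon carries the alkoxy oxygen of an acetate ester. The ester has no labels on its atoms, and none of its bonds stands among those that change; it is drawn alike on both sides of the arrow.

N8 is a tertiary amide nitrogen with three single bonds: to Si9, to a methyl group and to C2. C2 is the carbonyl carbon of an acetyl unit, bonded to N8, to its own methyl group and, by a double bond, to O4. O4 is terminal and bonded to C2 alone. The four reacting atoms therefore form an open chain as drawn, O4, C2, N8, Si9, with the silicon at one end and the carbonyl oxygen at the other. The silicon has to reach the far end of that chain, across the amide unit.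

In the same step, N8-C2 rises to a double bond and C2-O4 drops to a single bond. The product `C/[N:8]=[C:2](\C)[O:4][Si:9](C)(C)COC(C)=O` is an isomer of the reactant, a silyl imidate: O4 now bridges C2 and Si9, and N8 bears its methyl group and a double bond to C2.

Electronic energies in the gas phase, barriers from the reactant at its lowest located minimum; both levels on geometries from B3LYP-D3(BJ)/def2-SVP. This step's barrier is 15.3 kcal/mol at B3LYP-D3(BJ)/def2-SVP and 13.4 kcal/mol at ωB97M-V/def2-TZVP: it moves by -1.9 kcal/mol. The class's own record, 77 steps computed alike: a median move of -2.1 kcal/mol, eight of ten from -3.8 kcal/mol to -1.5 kcal/mol: this step lies inside that span. For a next step of this class computed alike: add the class's median to the barrier at B3LYP-D3(BJ)/def2-SVP and allow for 1.7 kcal/mol: so near the sum came to the barrier at ωB97M-V/def2-TZVP in eight of ten or more of these steps. This step's own sum, 13.2 kcal/mol, misses its barrier at ωB97M-V/def2-TZVP by 0.2 kcal/mol: within the allowance.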